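`CC(C)/[CH:2]=[S+:4]/[O-:3].Fc1ccccc1[CH:8]=[CH2:6]>>CC(C)[C@@H:2]1[S:4][O:3][C@H:8](c2ccccc2F)[CH2:6]1`

`CC(C)/[CH:2]=[S+:4]/[O-:3].C1CC1[CH:8]=[CH2:6]>>CC(C)[C@@H:2]1[S:4][O:3][C@H:8](C2CC2)[CH2:6]1`

Read from left to right, both reactions drawn here are of one class: each is a 1,3-dipolar cycloaddition of a sulfine (a thiocarbonyl oxide) to an alkene.

The sulfine partner is the same in the 2-fluorophenyl member and the cyclopropyl member. It is a chain of three atoms: C2 carries one hydrogen and an isopropyl group and is double-bonded to S4, and S4 carries O3, with a formal plus charge on sulfur and a formal minus charge on oxygen. The alkene partner has the same working end in both: C6 is a bare methylene end, double-bonded to C8, and C8 carries one hydrogen and the group that differs.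

Two bonds form, the same two in both reactions. C2-C6 joins the carbon end of the sulfine to the methylene end, and O3-C8 joins the oxygen end to the substituted alkene carbon. C2-S4 drops to a single bond, and C6-C8 drops to a single bond. Nothing in the drawing comes apart, and sulfur and oxygen stay joined to each other.

The one change is the group on C8, an atom that gains a new bond. In the 2-fluorophenyl member it is a benzene ring attached at C8, with fluorine on the ring carbon next to the point of attachment. In the cyclopropyl member it is a three-membered carbon ring attached at C8.

Each product is a saturated five-membered ring running C2, S4, O3, C8, C6, with the isopropyl group on C2 and the varied group on C8.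

For either member a barrier is the height above the separated molecules; all barriers here are electronic energies in the gas phase; both levels are asked on one set of geometries, optimised at B3LYP-D3(BJ)/def2-SVP; at 1.0 kcal/mol or less a gap counts as too close to call. The members are compared by their endo transition states, and the exo ones are left out. At B3LYP-D3(BJ)/def2-SVP one finds a barrier of 3.8 kcal/mol for the 2-fluorophenyl member and of 8.1 kcal/mol for the cyclopropyl member; between the two lies a gap of 4.3 kcal/mol, the 2-fluorophenyl member being the lower. At ωB97M-V/def2-TZVP the calculation gives 15.4 kcal/mol for the 2-fluorophenyl member and 20.1 kcal/mol for the cyclopropyl member: the 2-fluorophenyl member has the lower one, by 4.7 kcal/mol. From B3LYP-D3(BJ)/def2-SVP to ωB97M-V/def2-TZVP the 2-fluorophenyl member's barrier moves by +11.6 kcal/mol and the cyclopropyl member's by +12.0 kcal/mol: the gap (the cyclopropyl member's barrier less the 2-fluorophenyl member's) goes from +4.3 kcal/mol to +4.7 kcal/mol and so moves by 0.4 kcal/mol. For the 436 pairs counted in this class, which 356 reactions make up, the sizes of the moves have these medians: 11.6 kcal/mol for a barrier, 0.7 kcal/mol for a gap; for eight of ten gaps the move is 1.1 kcal/mol or less; the order that is called at B3LYP-D3(BJ)/def2-SVP, in 297 pairs, stands at ωB97M-V/def2-TZVP in 249, is turned round in none and is too close to call in 48; this pair is one of those counted. If a further pair of this class is in question, the gap at B3LYP-D3(BJ)/def2-SVP carries over to ωB97M-V/def2-TZVP as it is, within 1.1 kcal/mol in eight cases of ten; a barrier by itself moves by 11.6 kcal/mol in the median, at least twice as far as a gap (0.7 kcal/mol); the 1.1 kcal/mol comes from the spread of the gaps' moves and holds nothing of the error of either level. This pair's gap moves by 0.4 kcal/mol, within the 1.1 kcal/mol that eight of ten keep; the 2-fluorophenyl member has the lower barrier at B3LYP-D3(BJ)/def2-SVP and at ωB97M-V/def2-TZVP alike: the order holds.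

How often such an estimate holds was counted on some computed cases of the class; for further cases it may hold less often.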